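We start with what the forecaster could see and what it could not. It saw the structures, the bonds that change, the level, the medium and the question, and it saw nothing of the calculation. So let us put on the board what it had in front of it: `CCO[C:7]1=[CH:9][CH:2]=[CH:3][S:5][C:6]1(C)C>>CCO[C:7](/[CH:9]=[CH:2]\[CH:3]=[S:5])=[C:6](C)C`.

As drawn, from left to right, this step is a six-electron ring opening of a 2H-thiopyran, in which the bond from sulfur to the saturated ring carbon breaks, to an open-chain thiocarbonyl compound with a cis middle double bond.

We read the drawing slowly. The ring of the reactant has six atoms. Going round it we pass C7, C9, C2, C3, S5 and C6. C7-C9 and C2-C3 are the double bonds as drawn. C6 is the saturated corner and carries two methyl groups, and the ethoxy group stands on C7. Now we compare the two sides. S5-C6 breaks. S5-C3, C9-C2 and C6-C7 each rise to a double bond, while C7-C9 and C2-C3 each drop to a single bond.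

What would somebody make of this with the structures alone? The forecaster reasoned that the two methyl groups on C6 would weaken S5-C6 somewhat. It expected the ethoxy group to stabilize the new double bond at C7. Against these helps it weighed the thiocarbonyl end of the product. The forecaster argued that the new carbon-sulfur double bond would carry a weak pi bond. It concluded that the open chain would be less stable than the ring. A step of that kind should have a late transition state, the forecaster reasoned. It expected S5-C6 to be stretched there a good deal beyond a normal carbon-sulfur single bond. The forecaster guessed a value for the barrier, and it guessed a value for that length.

Now we turn to the calculation, and we begin with the bond that breaks. The optimised structures have S5-C6 measuring 1.86 Å at the reactant end of the path and S5-C6 measuring 2.64 Å at the transition state. The forecast of 2.40 Å for S5-C6 was 0.24 Å too short.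

How far have the electrons moved at that point? We need a definition on the board. By bond order is meant the Wiberg bond order in the IAO basis, by charge the IAO charge, at B3LYP-D3(BJ)/def2-SVP. For the breaking bond the calculation finds a bond order of 0.29 for S5-C6 at the transition state, and S5-C6 has made 73% of its change in bond order. The three bonds on their way to double bonds stand at a bond order of 1.53 for S5-C3, a bond order of 1.43 for C9-C2 and a bond order of 1.38 for C6-C7. The two bonds on their way to single bonds stand at a bond order of 1.33 for C7-C9 and a bond order of 1.38 for C2-C3. As for the position of the saddle point on the path, the blind forecast that the transition state would be late holds: the transition state is late. Along the path the bonds change in one stage. The structure there is a true saddle point, with a single imaginary frequency of 226i cm-1.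

We also write the charges on the two atoms of the breaking bond side by side. Sulfur has 0.15 e on S5 at the reactant end of the path and -0.07 e on S5 at the transition state. The saturated ring carbon has -0.02 e on C6 at the reactant end of the path and 0.09 e on C6 at the transition state.

Now we turn to the energies. The setting, unless another is named: free energy (low modes after Grimme, 1 atm), ωB97M-V/def2-TZVP//B3LYP-D3(BJ)/def2-SVP, the gas phase, with a barrier measured from the reactant at its lowest located minimum. For the whole step we write down a reaction energy that comes to 20.5 kcal/mol in free energy (low modes after Grimme, 1 atm) between the reactant and the product, each at its lowest located minimum at ωB97M-V/def2-TZVP//B3LYP-D3(BJ)/def2-SVP in the gas phase.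

Does a continuum medium move the barrier? We try two of them. At B3LYP-D3(BJ)/def2-SVP, in electronic energy, the SMD (solvation model based on density) continuum model of toluene in place of the gas phase moves the barrier, counted from the reactant at its lowest located minimum, by 0.1 kcal/mol: the two values count as about the same. At B3LYP-D3(BJ)/def2-SVP, in electronic energy, the SMD (solvation model based on density) continuum model of acetonitrile in place of the gas phase moves the barrier, counted from the reactant at its lowest located minimum, by 0.2 kcal/mol: the two values count as about the same.

Last on the board come the functionals, one beside the other. Keeping the structures of the saddle point and of the minima on both sides as B3LYP-D3(BJ)/def2-SVP gave them, the barrier in free energy (low modes after Grimme, 1 atm) above the reactant at its lowest located minimum in the gas phase is 25.4 kcal/mol at B3LYP-D3(BJ)/def2-SVP, 31.7 kcal/mol at M06-2X/6-311+G(d,p), 31.7 kcal/mol at M06-2X/6-31G(d), 31.2 kcal/mol at ωB97X-D/6-311+G(d,p) and 34.5 kcal/mol at ωB97M-V/def2-TZVP. The blind forecast of 30.0 kcal/mol for the barrier in free energy (low modes after Grimme, 1 atm) above the reactant at its lowest located minimum at ωB97M-V/def2-TZVP//B3LYP-D3(BJ)/def2-SVP in the gas phase was 4.5 kcal/mol too low.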